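Start at the reactant end of the path, with the structure on the left of `CCO/[C:8]([CH3:5])=[CH:1]/[C:4](C)=[N:6]/C>>CCO[C:8](=[CH2:5])/[CH:1]=[C:4](/C)[NH:6]C`. C8 carries the ethoxy group and the methyl carbon C5, and a double bond joins C8 to C1. C1 is bonded to C4, which carries a methyl group of its own and is double-bonded to N6. N6 carries a further methyl group and a lone pair. H5 is one of the three hydrogens on C5.

The step drawn here, read from left to right, is a [1,5] sigmatropic shift of hydrogen from a methyl group, cis to the imine carbon and facing the lone pair of nitrogen, to the nitrogen of a 1-azadiene, giving a dienamine.

On the right of the drawing, C8 still carries the ethoxy group, C5 is a methylene end with two hydrogens left, and N6 carries the former H5 beside its methyl group. Read from the two drawings, H5-C5 breaks and H5-N6 forms. Along the chain between C5 and N6, C5-C8 rises to a double bond, C8-C1 drops to a single bond, C1-C4 rises to a double bond and C4-N6 drops to a single bond. The structures alone leave open the height of the barrier, the place of the transition state and the state of the bonds there.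

Now to the numbers. What follows is electronic energy at B3LYP-D3(BJ)/def2-SVP in the gas phase, with each barrier counted from the minimum at the reactant end of the path, wherever nothing else is named. The bond orders are of Wiberg's kind, in the IAO basis.

Take H5 with its two neighbours, C5 and N6. In the calculation, 1% of the way along the stretch of the path in which the bonds change, the electronic energy at B3LYP-D3(BJ)/def2-SVP in the gas phase lies 6.9 kcal/mol above the minimum at the reactant end of the path; H5-N6 measures 1.99 Å (bond order 0.05), H5-C5 measures 1.10 Å (0.89).

How high is the barrier? The calculation finds a barrier that comes to 22.3 kcal/mol in electronic energy above the minimum at the reactant end of the path at B3LYP-D3(BJ)/def2-SVP in the gas phase, and beside it stands a barrier that comes to 26.2 kcal/mol in electronic energy above the minimum at the reactant end of the path at ωB97M-V/def2-TZVP//B3LYP-D3(BJ)/def2-SVP in the gas phase.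

Where does the transition state lie? 47% of the stretch of the path in which the bonds change lies before the transition state.

What do H5-N6 and H5-C5 measure at that transition state? 47% of the way along the stretch of the path in which the bonds change, the electronic energy at B3LYP-D3(BJ)/def2-SVP in the gas phase lies 22.3 kcal/mol above the minimum at the reactant end of the path; H5-N6 measures 1.30 Å (bond order 0.45), H5-C5 measures 1.41 Å (0.44).

How far have the changing bonds come there in bond order? The two forming and breaking bonds have made 53% of their change in bond order at the transition state, on average: by that measure (under 40% early, over 60% late) it is central; where it lies on the way, in per cent of the stretch, is another measure. Along the path the bonds change in one stage.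

Then look again at H5, between C5 and N6. 96% of the way along the stretch of the path in which the bonds change, the electronic energy at B3LYP-D3(BJ)/def2-SVP in the gas phase lies 9.6 kcal/mol above the minimum at the reactant end of the path; H5-N6 measures 1.02 Å (bond order 0.82), H5-C5 measures 1.93 Å (0.07). The path goes on beyond the point at 96% of that stretch: the energy there is still 5.3 kcal/mol above the minimum at the product end of the path. The computed step carries a reaction energy of 4.3 kcal/mol in electronic energy between the minima at the two ends of the path at B3LYP-D3(BJ)/def2-SVP in the gas phase.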